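`FC(F)(F)[CH:6]=[CH2:8].C1CCC([C:1](=[O:3])[O:10][OH:7])C1>>FC(F)(F)[C@H:6]1[CH2:8][O:7]1.C1CCC([C:1]([OH:3])=[O:10])C1`

`C[CH:6]=[CH2:8].C1CCC([C:1](=[O:3])[O:10][OH:7])C1>>C[C@@H:6]1[CH2:8][O:7]1.C1CCC([C:1]([OH:3])=[O:10])C1`

The two reactions shown share their class: either one, taken from left to right as drawn, is an epoxidation of an alkene by a peracid (the Prilezhaev reaction).

One change between the two: the group on C6, trifluoromethyl in the trifluoromethyl member, methyl in the methyl member. Left-hand side of each: two molecules. One is the alkene, with the double bond C8-C6 joining a methylene end, C8, to C6. The other is the peracid, built on a five-membered carbon ring. That ring bears C1; C1 is double-bonded to O3 and single-bonded to O10, O10 is bonded to O7, and O7 carries H7. Right-hand side of each: again two molecules. One is the epoxide, a ring closed by C6, C8 and O7. The other is the carboxylic acid, where C1 has O10 as its double-bonded oxygen and O3 carries the former H7.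

New on the right: C8-O7, C6-O7 and H7-O3, three bonds that form. Gone from the left: O7-H7 and O7-O10, two bonds that break. Between atoms that stay bonded, C8-C6 drops to a single bond, C1-O3 drops to a single bond, and O10-C1 rises to a double bond.

The changed group is bonded directly to C6 on both sides, in the alkene on the left and in the epoxide on the right. C6 is itself an atom whose bonds change, and the group sits on that atom.

Lower means further towards the negative; at 1.0 kcal/mol or less apart, two reaction energies are too close to call; one definition serves both members: right-hand side less left-hand side, taken between the separate, relaxed molecules of the two sides; structures are not part of the comparison: reactants and products are the gas-phase ones in both media; the four reaction energies are electronic energies, computed at B3LYP-D3(BJ)/def2-SVP.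

For the reaction energy in the gas phase the calculation returns -46.2 kcal/mol for the trifluoromethyl member and -47.6 kcal/mol for the methyl member; the methyl member's reaction energy is the lower of the two, by 1.4 kcal/mol.

In a conductor-like polarizable continuum model of acetonitrile the trifluoromethyl member shows a reaction energy of -48.4 kcal/mol, the methyl member one of -50.4 kcal/mol; the two differ by 2.0 kcal/mol, with the methyl member the lower.

The difference, the methyl member's reaction energy less the trifluoromethyl member's, is itself a reaction energy: that of a formal exchange, the methyl member's reaction run forwards and the trifluoromethyl member's run backwards.

Putting the conductor-like model of acetonitrile in place of the gas phase shifts the trifluoromethyl member's reaction energy by -2.2 kcal/mol and the methyl member's by -2.8 kcal/mol; the difference reads -1.4 kcal/mol in the gas phase and -2.0 kcal/mol in the conductor-like model of acetonitrile and so changes by 0.6 kcal/mol.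

Within the class (570 counted pairs from 412 reactions), signs aside, the median is 2.7 kcal/mol for a reaction energy's shift and 0.3 kcal/mol for a difference's change, and 0.8 kcal/mol bounds the change in eight pairs out of ten; a lower member is named in the gas phase in 314 pairs; in the conductor-like model of acetonitrile that member stays lower in 288, gives way in none, and the call is too close in 26; that count includes this pair.

If the pair is a new one of this class, take the difference in the conductor-like model of acetonitrile to be its value in the gas phase: within 0.8 kcal/mol of that value eight times out of ten; the ranking is kept in 288 of 314 ranked pairs; for a single reaction energy the median shift is 2.7 kcal/mol, two times the difference's 0.3 kcal/mol or more; the 0.8 kcal/mol reflects how the differences scatter, not how accurate the continuum model is.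

For this pair the rule is off by 0.6 kcal/mol, a miss within the 0.8 kcal/mol that covers eight pairs in ten; and the methyl member keeps the lower reaction energy from the gas phase to the conductor-like model of acetonitrile.

How often such an estimate holds was counted on some computed cases of the class; for further cases it may hold less often.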